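When the fluorine on the methylene carbon of an aldehyde gives way to a 3,5-difluorophenyl group, what changes in the addition of that aldehyde across a furan ring?

The fluoro member is drawn as `CO[c:9]1[cH:3][cH:6]o[cH:5]1.FC[CH:2]=[O:4]>>CO[C:9]1=[CH:3][C@H:6]2O[C@@H:5]1[C@H:2](CF)[O:4]2`. The 3,5-difluorophenyl member keeps the partner `CO[c:9]1[cH:3][cH:6]o[cH:5]1` and takes `[O:4]=[CH:2]Cc1cc(F)cc(F)c1` as its aldehyde, ending at `CO[C:9]1=[CH:3][C@@H:6]2O[C@H:5]1[C@@H:2](Cc1cc(F)cc(F)c1)[O:4]2`. In each member two bonds form: C5-C2 and C6-O4. C5 and C6 are the two ring carbons bonded to the furan oxygen, and C2 and O4 are the carbonyl pair of the aldehyde.

Where does the change sit? The varied group stands on the methylene carbon attached to C2. That methylene carbon forms no new bond, and the varied group is two bonds away from C2. The furan ring and its methoxy group are identical in the two members. Does the barrier respond to a change at that distance, and do the two new bonds respond?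

The barrier comes next. Unless something else is named, barriers are counted from the separated molecules and given in electronic energy, in the gas phase, at ωB97M-V/def2-TZVP//B3LYP-D3(BJ)/def2-SVP. In the calculation, from the fluoro member to the 3,5-difluorophenyl member the barrier in electronic energy above the separated molecules at ωB97M-V/def2-TZVP//B3LYP-D3(BJ)/def2-SVP in the gas phase goes up by 2.2 kcal/mol, from 15.2 kcal/mol to 17.4 kcal/mol.

At each transition state the reacting atoms form a ring of six atoms, exo in both members. The inquiry starts at C2, the carbon attached to the changed methylene carbon, and its new bond is C5-C2. The partner bond to ask about then is C6-O4, at the oxygen of the same carbonyl group. By bond order is meant the Wiberg bond order in the IAO basis, at B3LYP-D3(BJ)/def2-SVP. How do these two bonds stand against each other? At the transition state of the fluoro member, C5-C2 is further along than C6-O4. Likewise, at the transition state of the 3,5-difluorophenyl member, C5-C2 is further along than C6-O4.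

How do the members compare bond by bond? Side by side, the two members are about the same in the mean share of their change in bond order that the two forming bonds have made, the share of its change in bond order that C5-C2 has made, the share of its change in bond order that C6-O4 has made and the synchronicity, all at the transition state.

Where on the path does each saddle point stand? Here, the transition state is central in both members.

Where does the step end? For the two products, the reaction energy in electronic energy between the separate, relaxed molecules of the two sides at ωB97M-V/def2-TZVP//B3LYP-D3(BJ)/def2-SVP in the gas phase for the 3,5-difluorophenyl member, -6.7 kcal/mol, is higher than that for the fluoro member, -7.9 kcal/mol.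

How far does the effect on the barrier hang on the method? For the method that supplied the geometries, the barrier in electronic energy above the separated molecules at B3LYP-D3(BJ)/def2-SVP in the gas phase for the 3,5-difluorophenyl member, 15.1 kcal/mol, is higher than that for the fluoro member, 12.8 kcal/mol.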